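I start with what the forecaster had. It had the structures, the bonds that change, the level and the medium. It had no energy, no length and no charge from the calculation. So I begin where it began, with the drawing.

I write the reaction down: `COC(=O)[C:7]#[N+:5][N-:3]C.c1ccc([C:4]#[CH:1])nc1>>COC(=O)[c:7]1[n:5][n:3](C)[cH:1][c:4]1-c1ccccn1`.

The step drawn here, read from left to right, is a 1,3-dipolar cycloaddition of a nitrile imine to an alkyne.

Partner A is `C[N-:3][N+:5]#[C:7]C(=O)OC`, which bears N3, N5 and C7, and partner B is `[CH:1]#[C:4]c1ccccn1`, which bears C1 and C4.

I read the first structure. C7 carries the ester group. N3 carries a methyl group. N5 sits between them and is joined to both. As drawn, N5 has a formal plus charge and N3 a formal minus charge.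

Now the second structure. C1 is the terminal carbon of the triple bond and bears one hydrogen. C4 is the inner carbon and bears the pyridine ring.

Two bonds form: C7-C4 and N3-C1. I count the new ring in the product: C7, N5, N3, C1, C4. That makes five atoms. No atom leaves. The pyridine ring stays on C4, and the ester stays on C7, so these two groups end up on neighbouring ring atoms. The product carries no formal charge.

Now the forecaster's reasoning, from those drawings alone. The forecaster reasoned that the new ring would be aromatic and the step strongly exothermic. It reasoned that the ester would make C7 the electrophilic, more reactive end of the dipole. It thought that N3 would be the less reactive end. The forecaster judged that C7 reaching for the inner carbon C4 would be an electronically less natural pairing. That pairing should add to the barrier. The forecaster reasoned that a reactive dipole and the ring gained would keep the barrier in check. The forecaster concluded with a figure for that barrier.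

The two distances came next. The forecaster expected C7-C4 to be the shorter forming bond at the saddle point, and it expected N3-C1 to be the longer one. The forecaster reasoned that the driving force and the long forming bonds would make the transition state early.

That is the whole forecast. I turn to the calculation, and I take the energy first.

The setting, unless another is named: enthalpy, ωB97M-V/def2-TZVP//B3LYP-D3(BJ)/def2-SVP, the gas phase, with a barrier measured from the complex of the two partners.

The calculation gives a 13.0 kcal/mol barrier in enthalpy above the complex of the two partners at ωB97M-V/def2-TZVP//B3LYP-D3(BJ)/def2-SVP in the gas phase. The blind forecast of 13.5 kcal/mol for the barrier in enthalpy above the complex of the two partners at ωB97M-V/def2-TZVP//B3LYP-D3(BJ)/def2-SVP in the gas phase turned out 0.5 kcal/mol too high, which counts as a hit.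

The step as a whole comes with a -104.0 kcal/mol reaction energy in enthalpy between the minima at the two ends of the path at ωB97M-V/def2-TZVP//B3LYP-D3(BJ)/def2-SVP in the gas phase.

Now the saddle point itself. It has a single imaginary frequency of 338i cm-1. Along the path the bonds change in one stage. I look at the motion in that mode. C7-C4 makes up 63% of the stretching of the two forming bonds in the imaginary mode, and N3-C1 makes up 37% of the stretching of the two forming bonds in the imaginary mode.

Next I want the distances, one bond at a time. I take the carbon-carbon bond. The optimised structure has C7-C4 at 2.33 Å at the transition state. The forecast of 2.20 Å for C7-C4 turned out 0.13 Å too short, which counts as a hit.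

I take the nitrogen-carbon bond. The same structure has N3-C1 at 2.41 Å. The forecast of 2.45 Å for N3-C1 turned out 0.04 Å too long, which counts as a hit.

I want a scale for those distances, so I go to the other end. The path closes on C7-C4 at 1.43 Å at the product end of the path and N3-C1 at 1.36 Å.

Then the orbitals of the separate partners. I line up the HOMO of partner A at -6.6 eV at B3LYP-D3(BJ)/def2-SVP and the LUMO of partner A at -1.3 eV at B3LYP-D3(BJ)/def2-SVP. Beside them stand the HOMO of partner B at -6.9 eV at B3LYP-D3(BJ)/def2-SVP and the LUMO of partner B at -1.5 eV at B3LYP-D3(BJ)/def2-SVP. The gap from the HOMO of partner B to the LUMO of partner A at B3LYP-D3(BJ)/def2-SVP, 5.6 eV, is larger than the gap from the HOMO of partner A to the LUMO of partner B at B3LYP-D3(BJ)/def2-SVP, 5.1 eV.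

Two measures remain, charge and bond order. Charges are IAO charges and bond orders are Wiberg bond orders in the IAO basis, at B3LYP-D3(BJ)/def2-SVP.

Which way does charge move? Partner A has given up 0.06 e of charge at the transition state, and partner B has taken up 0.06 e of charge at the transition state.

Last, how far have the bonds come? I begin with the two that form. The bond order of C7-C4 at the transition state, 0.21, and that of N3-C1, 0.20, are about the same. C7-C4 has made 16% of its change in bond order at the transition state, and N3-C1 has made 15% of its change in bond order. At the transition state, C7-C4 and N3-C1 are about equally far along.

The three bonds already present in the partners have a bond order of 1.49 for N5-N3 at the transition state, a bond order of 2.06 for C7-N5 and a bond order of 2.59 for C4-C1.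

I put the forming bonds on one scale. The two forming bonds have made 16% of their change in bond order on average. The blind forecast that the transition state would be early holds: the transition state is early.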